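Both paths start from the same two molecules, `CC[C:9]#[N+:5][CH2-:3]` and `COC(=O)C[C:7]#[C:8]C`. In the charged molecule, N5 carries the positive charge and the methylene carbon C3 the negative one, while C9, on the opposite side of N5, bears the ethyl group. In the alkyne, the triple bond runs between C7 and C8: C7 carries the methylene arm with the ester group, and C8 carries a methyl group. Both paths join C3 and C9 across that triple bond, and both products are drawn with a five-membered ring holding one nitrogen. In each ring, C7 and C8 end up joined by a double bond, and the N5-C9 triple bond also drops to a double bond.

The fork lies in how the two molecules line up. Path 1 runs `CC[C:9]#[N+:5][CH2-:3].COC(=O)C[C:7]#[C:8]C>>CC[C:9]1=[N:5][CH2:3][C:7](CC(=O)OC)=[C:8]1C`. Here C9-C8 forms and C3-C7 forms, and the ester arm ends up on the ring carbon bonded to C3. Path 2 runs `CC[C:9]#[N+:5][CH2-:3].COC(=O)C[C:7]#[C:8]C>>CC[C:9]1=[N:5][CH2:3][C:8](C)=[C:7]1CC(=O)OC`. Here C9-C7 forms and C3-C8 forms, and the ester arm ends up on the ring carbon bonded to C9. For a synthetic chemist the point is simple: the two products have the same ring and the same groups, and they differ in where the ester arm and the methyl group sit.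

To follow the bonds along each path, bond orders are Wiberg bond orders in the IAO basis, at B3LYP-D3(BJ)/def2-SVP. Several questions are open. How long are the new bonds at each transition state? Does one new bond run on from its partner, or do the two close evenly? How high is each barrier? Do the two ring products differ in energy?

Start with the line-up that pairs C9 with C8: its optimised structure has lengths of 2.46 Å for C9-C8 and 2.54 Å for C3-C7 at the transition state of path 1. The other line-up, pairing C9 with C7, has lengths of 2.46 Å for C9-C7 and 2.49 Å for C3-C8 at the transition state of path 2.

Now the energies. Energies are given in electronic energy at ωB97M-V/def2-TZVP//B3LYP-D3(BJ)/def2-SVP in the gas phase and a barrier is counted from the separated molecules, unless something else is named. For the two barriers, from path 2 to path 1 the barrier in electronic energy above the separated molecules at ωB97M-V/def2-TZVP//B3LYP-D3(BJ)/def2-SVP in the gas phase goes up by 1.5 kcal/mol, from 8.6 kcal/mol to 10.1 kcal/mol. On these numbers, path 2 is favoured over path 1, of the paths computed. For the finished rings, the reaction energy in electronic energy between the separate, relaxed molecules of the two sides at ωB97M-V/def2-TZVP//B3LYP-D3(BJ)/def2-SVP in the gas phase on path 2, -97.4 kcal/mol, and that on path 1, -96.8 kcal/mol, are about the same.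

That leaves the transition states themselves. Where do they stand along the way from the two molecules to the ring? In the calculation, the transition state is early in both paths. Taking the overall progress of the new bonds, the two paths are about the same in the mean share of their change in bond order that the two forming bonds have made and the synchronicity, all at the transition state.

The next thing to look at is each pair of new bonds, one path at a time. On distance, C9-C8 at the transition state of path 1, 2.46 Å, is shorter than C3-C7, 2.54 Å. As for how far each has come, C3-C7 and C9-C8 are about equally far along at the transition state of path 1. Now the other line-up: C9-C7 at the transition state of path 2, 2.46 Å, and C3-C8, 2.49 Å, are about the same, and C3-C8 and C9-C7 are about equally far along at the transition state of path 2.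

There is a second pair of barriers to set beside the gap: the barrier in electronic energy above the separated molecules at B3LYP-D3(BJ)/def2-SVP in the gas phase on path 2, 5.3 kcal/mol, is lower than that on path 1, 7.6 kcal/mol.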